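A: Start from the drawing of the fluoro member, `F/[CH:9]=[CH:7]/[CH2:8][Si:3](F)(F)F>>F[C@H:9]([CH:7]=[CH2:8])[Si:3](F)(F)F`. A trifluorosilyl group sits on the methylene carbon C8, C8 is joined to C7, and C7 carries a double bond to C9. Fluorine sits on C9.

B: And the partner in this pair?

A: The methyl member, `C/[CH:9]=[CH:7]/[CH2:8][Si:3](F)(F)F>>C[C@H:9]([CH:7]=[CH2:8])[Si:3](F)(F)F`. The carbon chain and the silyl group are drawn alike in both, and a methyl group stands on C9 in place of the fluorine.

B: What has to happen to the bonds as drawn?

A: The silicon moves from one end of the three-carbon chain to the other. Si3-C9 forms and Si3-C8 breaks. C7-C9 drops to a single bond, and C8-C7 rises to a double bond.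

B: Then the varied group stands directly on an atom that gains a bond.

A: Yes, on C9, the carbon that receives the silicon.

B: That leaves three open questions. What does exchanging methyl for fluorine do to the barrier? What do the saddle points look like in each member? Where does each step end?

A: Energies come in here. What follows is electronic energy at ωB97M-V/def2-TZVP on geometries from B3LYP-D3(BJ)/def2-SVP in the gas phase wherever nothing else is named, with each barrier counted from the reactant at its lowest located minimum.

B: Then the barrier, from one member to the other?

A: From the methyl member to the fluoro member the barrier in electronic energy above the reactant at its lowest located minimum at ωB97M-V/def2-TZVP//B3LYP-D3(BJ)/def2-SVP in the gas phase goes up by 6.0 kcal/mol, from 47.2 kcal/mol to 53.2 kcal/mol.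

B: Now the two saddle points.

A: One convention for those: the bond orders are of Wiberg's kind, in the IAO basis, at B3LYP-D3(BJ)/def2-SVP.

B: I will begin with Si3-C9, the bond that forms at the carbon bearing the varied group. How far has it come in each member? And how far has Si3-C8 gone, the bond at the other end of the chain? How evenly do the two change?

A: The two members are about the same in the mean share of their change in bond order that the two forming and breaking bonds have made, the share of its change in bond order that Si3-C9 has made, the share of its change in bond order that Si3-C8 has made and the synchronicity, all at the transition state.

B: And where does the saddle point stand on the path?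

A: The transition state is central in both members.

B: On to the end of the step. Each product is drawn with C8 doubly bonded to C7 and the silicon on C9. How do the two sides compare in energy?

A: In the calculation, the reaction energy in electronic energy between the separate, relaxed molecules of the two sides at ωB97M-V/def2-TZVP//B3LYP-D3(BJ)/def2-SVP in the gas phase for the methyl member, 3.8 kcal/mol, is lower than that for the fluoro member, 8.7 kcal/mol.

B: What do the barriers look like at the level that supplied the geometries?

A: There, the barrier in electronic energy above the reactant at its lowest located minimum at B3LYP-D3(BJ)/def2-SVP in the gas phase for the methyl member, 47.1 kcal/mol, is lower than that for the fluoro member, 53.6 kcal/mol.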